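Start with the bonds that have to be made in `O=[N+]([O-])c1cccc([C:3]([CH:2]=[C:6]=[O:9])=[O:10])c1.C[CH:8]=[O:1]>>C[C@H:8]1[O:10][C:3](c2cccc([N+](=O)[O-])c2)=[CH:2][C:6](=[O:9])[O:1]1`: O10-C8 and C6-O1. As drawn, no bond comes apart altogether. Other bonds change their order in the same step: C8-O1 drops to a single bond, O10-C3 drops to a single bond, C2-C6 drops to a single bond, and C3-C2 rises to a double bond. Now trace the atoms. O1, the carbonyl oxygen of `C[CH:8]=[O:1]`, is bonded to C6, the carbon that carries O9 in `[O:9]=[C:6]=[CH:2][C:3](=[O:10])c1cccc([N+](=O)[O-])c1`, and O10, the ketone oxygen, is bonded to C8. The product `C[C@@H:8]1[O:1][C:6](=[O:9])[CH:2]=[C:3](c2cccc([N+](=O)[O-])c2)[O:10]1` holds a six-membered ring. C3 keeps the aryl ring with its nitro group, and C8 keeps its methyl group.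

As drawn, from left to right, this step is a [4+2] cycloaddition of an alpha-oxoketene with a carbonyl compound to a 1,3-dioxin-4-one.

Two questions stay open. How high is the saddle point on the way there? And when somebody tells you "the barrier", which number do they mean?

We need a convention for the height: barriers are counted from the separated molecules; unless something else is named they are given in electronic energy, in the gas phase, at ωB97M-V/def2-TZVP//B3LYP-D3(BJ)/def2-SVP. On that footing the calculation finds a barrier in electronic energy above the separated molecules at ωB97M-V/def2-TZVP//B3LYP-D3(BJ)/def2-SVP in the gas phase that comes to 2.4 kcal/mol.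

Is that the number to quote? It is one of several, all correct for the same saddle point. So walk through the kinds of energy with me, one at a time.

Take zero-point energy on board and the step shows a barrier in electronic energy with zero-point energy above the separated molecules at ωB97M-V/def2-TZVP//B3LYP-D3(BJ)/def2-SVP in the gas phase that comes to 4.0 kcal/mol. Going from electronic energy to electronic energy with zero-point energy at B3LYP-D3(BJ)/def2-SVP in the gas phase raises the barrier, counted from the separated molecules, by 1.6 kcal/mol.

The enthalpy of activation is the difference in enthalpy between the saddle point and the separated molecules, with the vibrational, rotational and translational heat terms and the pressure-volume term counted in. For this step you get a barrier in enthalpy above the separated molecules at ωB97M-V/def2-TZVP//B3LYP-D3(BJ)/def2-SVP in the gas phase that comes to 3.5 kcal/mol. Going from electronic energy to enthalpy at B3LYP-D3(BJ)/def2-SVP in the gas phase raises the barrier, counted from the separated molecules, by 1.1 kcal/mol.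

What about free energy? The same saddle point now carries a barrier in free energy (harmonic, 1 atm) above the separated molecules at ωB97M-V/def2-TZVP//B3LYP-D3(BJ)/def2-SVP in the gas phase that comes to 16.2 kcal/mol. Going from electronic energy to free energy (harmonic, 1 atm) at B3LYP-D3(BJ)/def2-SVP in the gas phase raises the barrier, counted from the separated molecules, by 13.8 kcal/mol.

Does the treatment of the low modes move that number? Your answer is a barrier in free energy (low modes after Grimme, 1 atm) above the separated molecules at ωB97M-V/def2-TZVP//B3LYP-D3(BJ)/def2-SVP in the gas phase that comes to 16.9 kcal/mol.

And the standard state? Keep the harmonic treatment and you have a barrier in free energy (harmonic, 1 M) above the separated molecules at ωB97M-V/def2-TZVP//B3LYP-D3(BJ)/def2-SVP in the gas phase that comes to 14.3 kcal/mol. Take the low modes after Grimme and you have a barrier in free energy (low modes after Grimme, 1 M) above the separated molecules at ωB97M-V/def2-TZVP//B3LYP-D3(BJ)/def2-SVP in the gas phase that comes to 15.0 kcal/mol.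

Where does the step lead? The step has a reaction energy of -26.9 kcal/mol in electronic energy between the minima at the two ends of the path at B3LYP-D3(BJ)/def2-SVP in the gas phase. The path ends with a reaction energy of -27.1 kcal/mol in electronic energy between the minima at the two ends of the path at ωB97M-V/def2-TZVP//B3LYP-D3(BJ)/def2-SVP in the gas phase.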